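The question is which bonds change, and between which atoms, in the step `FC(F)(F)[C:7]#[CH:8].C[S:9][OH:2]>>C[S@@:9](/[CH:8]=[CH:7]/C(F)(F)F)=[O:2]`. The trifluoromethyl group sits on C7 of the alkyne, and C8, the other alkyne carbon, is the terminal one and bears a single hydrogen. In the sulfenic acid, S9 bears a methyl group and O2, and O2 bears H2. The step drawn here, read from left to right, is a syn addition of a sulfenic acid to an alkyne over five centres, giving the vinyl sulfoxide. H2 passes from O2 to C7: the O2-H2 bond breaks and the C7-H2 bond forms. S9 bonds to the terminal carbon, and this C8-S9 bond is the other new bond. The C7-C8 triple bond drops to a double bond. O2 ends doubly bonded to S9, which is drawn as a stereocentre carrying the methyl group, O2 and C8. Each barrier stands above the separated molecules; a solvent model enters by single points alone, on the geometries optimised in the gas phase; all barriers rest on electronic energies from B3LYP-D3(BJ)/def2-SVP. This step's barrier stands at 3.3 kcal/mol in the gas phase and at 4.2 kcal/mol in a conductor-like polarizable continuum model of toluene: the change of medium shifts the barrier by +0.9 kcal/mol. Taking the 338 counted steps of the class together, this change of medium moves the barrier by +1.8 kcal/mol in the median; +1.4 kcal/mol to +2.1 kcal/mol covers eight of ten steps; this step belongs to those counted and lies below that span. Should a further step of the class come up, the class's rule gives that step's barrier in the conductor-like model of toluene as the one in the gas phase plus 1.8 kcal/mol; the margin on that is 0.4 kcal/mol, the farthest that the span runs from its median; that margin is on the change of medium alone. On the present step 3.3 kcal/mol plus 1.8 kcal/mol comes out at 5.1 kcal/mol, while the conductor-like model of toluene gives 4.2 kcal/mol; the gap, 0.9 kcal/mol, lies outside the margin; the barrier in the gas phase, left as it is, lies just as far from the value computed in the conductor-like model of toluene, 0.9 kcal/mol.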